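The forecaster saw the two structures, the bonds that change, the level of theory and the medium. It had no length, no bond order and no energy from the calculation. The step as drawn is `Clc1ccc([N:8]=[N+:7]=[N-:2])cc1.OC[C:4]#[CH:3]>>OC[c:4]1[n:8](-c2ccc(Cl)cc2)[n:7][n:2][cH:3]1`. As drawn, from left to right, this step is a 1,3-dipolar cycloaddition of an azide to an alkyne. Partner A is `[N-:2]=[N+:7]=[N:8]c1ccc(Cl)cc1`, which bears N2, N7 and N8, and partner B is `[CH:3]#[C:4]CO`, which bears C3 and C4.

Partner A carries its chlorophenyl ring on N8, and N2 is the free end of the azide. N7 sits between N8 and N2. Partner B has a terminal triple bond between C3 and C4, with the hydroxymethyl group on C4. Two bonds form, N8-C4 and N2-C3. The product holds a five-membered ring of three nitrogen atoms and two carbon atoms. In that ring C3 keeps its hydrogen and C4 keeps the hydroxymethyl group.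

The forecaster reasoned that the chlorophenyl ring would make N8 a moderately poor nucleophile, while N2 should stay relatively rich in electrons, a mistaken ranking, since the nucleophilic end of an azide is the substituted nitrogen, here N8. It expected the hydroxymethyl group on C4 to be weakly withdrawing and of moderate size. The forecaster reasoned that both substituents would press on the forming N8-C4 bond. That bond should therefore stay the longer one, with N2-C3 noticeably shorter at the transition state. The forecaster reasoned that the alkyne would lack polarisation by a strong acceptor and that the azide would be a weak nucleophile. It concluded that bending both partners should be costly. The forecaster assumed that the free-energy barrier from the complex would also include the loss of residual motion at room temperature. The forecaster argued that a strongly exergonic step should lean toward the reactant side. It judged that the costly distortion of both partners would keep the saddle point from being early, and it concluded that the transition state should be central.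

The path runs in one stage. The optimised saddle point has N8-C4 measuring 2.25 Å at the transition state. The forecast of 2.32 Å for N8-C4 came out 0.07 Å too long, which counts as a hit. Beside it stands N2-C3 measuring 2.10 Å. The forecast of 2.17 Å for N2-C3 came out 0.07 Å too long, which counts as a hit. For scale, the finished ring has N8-C4 measuring 1.37 Å at the product end of the path and N2-C3 measuring 1.36 Å.

Lengths give way to bonding. By bond order is meant the Wiberg bond order in the IAO basis, by charge the IAO charge, at B3LYP-D3(BJ)/def2-SVP. The bond order of N2-C3 at the transition state, 0.33, is larger than that of N8-C4, 0.25. Within the two partners, the same structure carries an N7-N2 bond order of 2.10 at the transition state and a C4-C3 bond order of 2.52. N8-C4 has made 20% of its change in bond order, and N2-C3 has made 25% of its change in bond order. On average the two forming bonds stand at 22% of their change in bond order. The blind forecast that the transition state would be central does not hold: the saddle point is early.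

Energies now enter the account, and unless something else is named, an energy here is a free energy (harmonic, 1 atm) at ωB97M-V/def2-TZVP on geometries from B3LYP-D3(BJ)/def2-SVP in the gas phase and a barrier is counted from the complex of the two partners. The frontier orbitals of the azide appear as the HOMO of partner A at -6.4 eV at B3LYP-D3(BJ)/def2-SVP and the LUMO of partner A at -1.3 eV at B3LYP-D3(BJ)/def2-SVP. The alkyne contributes the HOMO of partner B at -7.4 eV at B3LYP-D3(BJ)/def2-SVP and the LUMO of partner B at 0.4 eV at B3LYP-D3(BJ)/def2-SVP. Across the two partners, the gap from the HOMO of partner A to the LUMO of partner B at B3LYP-D3(BJ)/def2-SVP, 6.8 eV, is larger than the gap from the HOMO of partner B to the LUMO of partner A at B3LYP-D3(BJ)/def2-SVP, 6.1 eV. On the side of charge, partner A has taken up 0.05 e of charge at the transition state, and partner B has given up 0.05 e of charge at the transition state.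

Between the ends of the path the calculation finds a reaction energy of -59.2 kcal/mol between the minima at the two ends of the path, in free energy (harmonic, 1 atm) at ωB97M-V/def2-TZVP//B3LYP-D3(BJ)/def2-SVP in the gas phase. The next question is what the saddle point costs each partner. The electronic distortion energy of partner B at B3LYP-D3(BJ)/def2-SVP in the gas phase, 8.3 kcal/mol, is smaller than that of partner A, 18.7 kcal/mol. The 18.7 kcal/mol of electronic energy to distort partner A, the 8.3 kcal/mol of electronic energy to distort partner B and the electronic interaction energy of -17.0 kcal/mol between them add up to the barrier of 10.0 kcal/mol in electronic energy above the separated molecules at B3LYP-D3(BJ)/def2-SVP in the gas phase. The height of the step then comes out as a barrier of 26.1 kcal/mol above the complex of the two partners, in free energy (harmonic, 1 atm) at ωB97M-V/def2-TZVP//B3LYP-D3(BJ)/def2-SVP in the gas phase. The blind forecast of 30.0 kcal/mol for the barrier in free energy (harmonic, 1 atm) above the complex of the two partners at ωB97M-V/def2-TZVP//B3LYP-D3(BJ)/def2-SVP in the gas phase came out 3.9 kcal/mol too high.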